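Student: In `FC(F)(F)O[CH2:3][C:7][Cl:4]>>FC(F)(F)O/[CH:3]=[CH:7]\[Cl:4]`, which bonds have to be made and broken, and what separates the two sides of this step?

Tutor: One bond has to be made and one has to be broken: H3-C7 is the new bond, and H3-C3 is lost. As drawn, from left to right, this step is a 1,2-shift of hydrogen in a singlet carbene. On the left stands a carbene whose carbon C7 bears Cl4 and no hydrogen. C3 is a methylene carbon with two hydrogens, H3 being one of them, and it bears the oxygen of the trifluoromethoxy group. On the right stands a chloroethene that carries the same trifluoromethoxy group, and C3-C7 rises to a double bond. C3 and C7 each have one hydrogen on that side, and the one on C7 is H3. As drawn, the oxygen on C3 and Cl4 on C7 lie on the same side of the double bond, the cis arrangement.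

A single level serves throughout, B3LYP-D3(BJ)/def2-SVP in the gas phase, for geometries and harmonic frequencies too; throughout this class one molecule becomes another; both reaction energies are differences between the reactant and the product, each at its lowest located minimum, product side less reactant side; 298.15 K, every species an ideal gas at 1 atm. The correction of this step is +1.6 kcal/mol: its reaction energy is -60.0 kcal/mol in electronic energy and -58.4 kcal/mol in free energy. +0.3 kcal/mol is the entropy term by itself: with the count of molecules unchanged, translation carries over and rotation nearly so; the rest of the correction, +1.3 kcal/mol, is zero-point energy and thermal enthalpy. For the 14,077 computed steps of whatever class in which one molecule becomes another, the largest with 26 non-hydrogen atoms, around a median of 0.0 kcal/mol, four in five of the corrections lie from -1.7 kcal/mol to +2.8 kcal/mol; for any such step of a class not counted here the electronic reaction energy stands as the estimate; margin 2.8 kcal/mol. Among 117 counted steps of this class the median correction is +1.7 kcal/mol; +0.3 kcal/mol to +2.8 kcal/mol holds four in five; the step told here stands inside that range. The finer rule puts the reaction energy in free energy of a further step of the class at its electronic reaction energy plus 1.7 kcal/mol, margin 1.4 kcal/mol, as far as that range reaches from the median; it is the correction's spread that the margin measures: how accurate the reaction energy is at this level is another matter. Here the rule by the count of molecules leaves -60.0 kcal/mol as it stands, and the calculation gives -58.4 kcal/mol: a gap of 1.6 kcal/mol, inside that rule's margin of 2.8 kcal/mol. The class's rule on this step: -60.0 kcal/mol plus 1.7 kcal/mol gives -58.3 kcal/mol, 0.1 kcal/mol from the computed -58.4 kcal/mol, inside the class's margin of 1.4 kcal/mol; on this step the class's rule is the closer of the two.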